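`c1ccc([N+:7](=[CH2:4])[O-:2])cc1.C/[CH:6]=[CH:1]\C(F)(F)F`

How does the barrier of this nitrone addition respond when the group on C1 of the alkene is trifluoromethoxy in place of trifluoromethyl?

Start with the drawing: `c1ccc([N+:7](=[CH2:4])[O-:2])cc1.C/[CH:6]=[CH:1]\C(F)(F)F>>C[C@@H:6]1[O:2][N:7](c2ccccc2)[CH2:4][C@@H:1]1C(F)(F)F`. The nitrone `[CH2:4]=[N+:7]([O-:2])c1ccccc1` carries a phenyl group on N7, and its two reacting ends are the methylene carbon C4 and the oxygen O2. The alkene `C/[CH:6]=[CH:1]\C(F)(F)F` has a methyl group on C6 and the trifluoromethyl group on C1. In the other member the alkene is `C/[CH:6]=[CH:1]\OC(F)(F)F`, where the trifluoromethoxy group puts an oxygen between C1 and its fluorinated carbon. Two bonds form, C4-C1 and O2-C6, and the product is a ring of five atoms with N7 and O2 bonded to each other. The group that varies sits directly on C1, an atom that gains a bond. Both paths here are endo.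

What could one say from the structures alone? The forecaster reasoned that this nitrone would be best served by an electron-poor alkene. It thought that the trifluoromethyl group would withdraw electrons strongly and would lower the empty orbital of the alkene. It reasoned that C6 would then be the electron-deficient end for O2 to attack. The forecaster judged that the trifluoromethoxy group would be a feeble donor through its oxygen and would also withdraw inductively. It expected a less activated alkene from that group. Any donor character left over should favour C4 bonding at C6 and not at C1. The forecaster expected the trifluoromethyl member to have the lower barrier, and it guessed a definite gap between the two.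

The setting, unless another is named: electronic energy, ωB97M-V/def2-TZVP//B3LYP-D3(BJ)/def2-SVP, the gas phase, with a barrier measured from the separated molecules. On the order of the two barriers, the blind forecast that the trifluoromethyl member would have the lower barrier holds: the barrier in electronic energy above the separated molecules at ωB97M-V/def2-TZVP//B3LYP-D3(BJ)/def2-SVP in the gas phase for the trifluoromethoxy member, 11.5 kcal/mol, is higher than that for the trifluoromethyl member, 6.4 kcal/mol. The blind forecast of 3.0 kcal/mol for the gap by which the trifluoromethyl member would lie below the other, both barriers taken in electronic energy above the separated molecules at ωB97M-V/def2-TZVP//B3LYP-D3(BJ)/def2-SVP in the gas phase, came out 2.1 kcal/mol too small. Put as one difference, the barrier in electronic energy above the separated molecules at ωB97M-V/def2-TZVP//B3LYP-D3(BJ)/def2-SVP in the gas phase of the trifluoromethoxy member lies 5.1 kcal/mol above that of the trifluoromethyl member.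

Now look at each transition state, one bond at a time. Bond orders are Wiberg bond orders in the IAO basis, at B3LYP-D3(BJ)/def2-SVP. The group stands on C1. The bond to take up now is C4-C1. At that carbon, C4-C1 at the transition state of the trifluoromethyl member, 2.23 Å, is longer than that bond at the transition state of the trifluoromethoxy member, 2.16 Å. At the opposite end of the alkene, O2-C6 at the transition state of the trifluoromethyl member, 2.14 Å, is shorter than that bond at the transition state of the trifluoromethoxy member, 2.20 Å. How far has each bond come? C4-C1 and O2-C6 are about equally far along at the transition state of the trifluoromethyl member. Across the pair, the mean share of their change in bond order that the two forming bonds have made at the transition state of the trifluoromethyl member, 34%, and that at the transition state of the trifluoromethoxy member, 35%, are about the same. The transition state is early in both members. On how evenly the two bonds change, the synchronicity at the transition state of the trifluoromethyl member, 0.98, is larger than that at the transition state of the trifluoromethoxy member, 0.91.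

Where does the step end? The reaction energy in electronic energy between the separate, relaxed molecules of the two sides at ωB97M-V/def2-TZVP//B3LYP-D3(BJ)/def2-SVP in the gas phase for the trifluoromethyl member, -40.7 kcal/mol, is lower than that for the trifluoromethoxy member, -38.5 kcal/mol.

Now a second pair of barriers. The barrier in electronic energy above the separated molecules at B3LYP-D3(BJ)/def2-SVP in the gas phase for the trifluoromethoxy member, 5.6 kcal/mol, is higher than that for the trifluoromethyl member, -0.5 kcal/mol.

And the C4-C1 distance at the transition state, how does it go with the barrier?

In this pair the lower barrier in electronic energy above the separated molecules at ωB97M-V/def2-TZVP//B3LYP-D3(BJ)/def2-SVP in the gas phase goes with the longer C4-C1 distance at the transition state.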